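Let us put the ring on the board, `Cc1ccc([C:4]2=[CH:8][CH2:7][C:1](=[O:2])[CH2:6]2)cc1`, and begin where the forecaster began. The forecaster thought at once of the carbonyl carbon leaving the ring with its oxygen as carbon monoxide. It reasoned that nothing new forms between heavy atoms, so the cost would be that of stretching two carbon-carbon single bonds until the pi system can take over. It expected only partial repayment from the growing diene and from the strengthening carbon-oxygen bond of the leaving molecule. The forecaster judged the climb to be thermally demanding. It thought the tolyl group on C4 could ease it somewhat, because that group should stabilise the developing diene.

We should say what the drawing itself tells us. The ring has five members. C1 carries O2 and is joined to the two methylene carbons, C6 and C7. C6 is attached to C4, the carbon that bears the tolyl group, and C7 is attached to C8. On the product side we have `[CH2:7]=[CH:8][C:4](=[CH2:6])c1ccc(C)cc1` and `[C-:1]#[O+:2]`. C7-C1 breaks and C6-C1 breaks. C7-C8 rises to a double bond, C4-C6 rises to a double bond, and C8-C4 drops to a single bond.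

Now the two ring bonds to C1, which the aryl group makes unequal. The forecaster argued that loosening C6-C1 would put developing electron density on a carbon next to the aryl-bearing C4. The forecaster mistook that position, which is allylic but not benzylic, for one that was both benzylic and allylic in character, while C7 was thought to be allylic only. It therefore expected C6-C1 to be the more stretched of the two at the saddle point. The forecaster pictured both bonds as stretched away from their resting lengths yet short of separation, and it pictured a ring still recognisable with the diene only partly built. It concluded that the saddle point should lie in the middle of the path.

So much for reasoning from the drawing; we turn to geometry. We start from C7-C1 measuring 1.53 Å at the reactant end of the path and C6-C1 measuring 1.53 Å. At the optimised saddle point we find C7-C1 measuring 2.17 Å at the transition state. On that distance, the forecast of 2.05 Å for C7-C1 was 0.12 Å too short, which counts as a hit. The partner bond on the aryl side comes out as C6-C1 measuring 2.07 Å. The forecast of 2.25 Å for C6-C1 was 0.18 Å too long. The guess that C6-C1 would be the more stretched bond did not hold, since C7-C1 is the longer.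

Lengths are one way of asking how much of each bond remains, and bond orders are another. A word on definitions for the board: by bond order is meant the Wiberg bond order in the IAO basis, by charge the IAO charge, at B3LYP-D3(BJ)/def2-SVP. With that settled, the bond order of C7-C1 at the transition state, 0.38, is smaller than that of C6-C1, 0.44. The pi framework at the same point has a C7-C8 bond order of 1.46 at the transition state, a C4-C6 bond order of 1.36 and a C8-C4 bond order of 1.37. The leaving fragment shows a C1-O2 bond order of 2.25. For the carbonyl carbon we can set C1 with a charge of 0.40 e at the reactant end of the path beside C1 with a charge of 0.21 e at the transition state.

How far has each breaking bond come? C7-C1 stands at 61% of its change in bond order, and C6-C1 stands at 55% of its change in bond order. As a single figure, on average the two breaking bonds stand at 58% of their change in bond order. The calculation also assigns a synchronicity of 0.95 at the transition state, and along the path the bonds change in one stage. Where the saddle point lies on the path: the blind forecast that the transition state would be central holds: this is a central transition state.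

What remains is the height of the climb, and for that we need a convention on the board: unless something else is named, an energy here is an enthalpy at ωB97M-V/def2-TZVP on geometries from B3LYP-D3(BJ)/def2-SVP in the gas phase, and a barrier is counted from the reactant at its lowest located minimum. The two sides of the equation are separated by a reaction energy in enthalpy between the separate, relaxed molecules of the two sides at ωB97M-V/def2-TZVP//B3LYP-D3(BJ)/def2-SVP in the gas phase that comes to 23.9 kcal/mol. A continuum solvent can be switched on around the same geometries: going from the gas phase to the SMD (solvation model based on density) continuum model of toluene at B3LYP-D3(BJ)/def2-SVP, in electronic energy, raises the barrier, counted from the reactant at its lowest located minimum, by 3.3 kcal/mol. Likewise, going from the gas phase to the SMD (solvation model based on density) continuum model of acetonitrile at B3LYP-D3(BJ)/def2-SVP, in electronic energy, raises the barrier, counted from the reactant at its lowest located minimum, by 4.3 kcal/mol. We can also look across functionals before we settle on one number. One of them yields a barrier in enthalpy above the reactant at its lowest located minimum at M06-2X/def2-TZVP//B3LYP-D3(BJ)/def2-SVP in the gas phase that comes to 52.2 kcal/mol. Another yields a barrier in enthalpy above the reactant at its lowest located minimum at ωB97X-D/6-311+G(d,p)//B3LYP-D3(BJ)/def2-SVP in the gas phase that comes to 56.9 kcal/mol. Our reference calculation arrives at a barrier in enthalpy above the reactant at its lowest located minimum at ωB97M-V/def2-TZVP//B3LYP-D3(BJ)/def2-SVP in the gas phase that comes to 54.3 kcal/mol. For the climb itself, the blind forecast of 48.0 kcal/mol for the barrier in enthalpy above the reactant at its lowest located minimum at ωB97M-V/def2-TZVP//B3LYP-D3(BJ)/def2-SVP in the gas phase was 6.3 kcal/mol too low.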